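`C[C:5]#[N+:3][N-:9]c1ccccc1.C[C:1]#[C:6]CO`

Before any energy, what do the drawn structures settle? In the dipole `C[C:5]#[N+:3][N-:9]c1ccccc1` a methyl group sits on C5 and a phenyl group on N9, the two end atoms of the chain C5, N3, N9. Each alkyne carries a methyl group on C1 and the varied group on C6: hydroxymethyl in `C[C:1]#[C:6]CO`, trifluoromethyl in `C[C:1]#[C:6]C(F)(F)F`. Two bonds form, C5-C6 and N9-C1. The product `C[c:5]1[n:3][n:9](-c2ccccc2)[c:1](C)[c:6]1CO` has a five-membered ring. The one change stands directly on C6, an atom that gains a bond.

What should that change do? The forecaster reasoned that the reaction would depend mainly on the dipole's highest occupied orbital meeting the alkyne's empty orbital. The forecaster reasoned that the trifluoromethyl group would lower that empty orbital and narrow the gap. The hydroxymethyl alkyne would have a poorer orbital match with the dipole. The hydroxymethyl group might also stabilise the complex through a weak contact to N9 and would then raise the barrier counted from it. The forecaster expected the trifluoromethyl member to have the lower barrier, and it expected a clear gap between the two.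

The level is ωB97M-V/def2-TZVP//B3LYP-D3(BJ)/def2-SVP in the gas phase and the energies are given in electronic energy, unless something else is named; a barrier is counted from the complex of the two partners. Turning to the two barriers: the blind forecast that the trifluoromethyl member would have the lower barrier holds: the barrier in electronic energy above the complex of the two partners at ωB97M-V/def2-TZVP//B3LYP-D3(BJ)/def2-SVP in the gas phase for the hydroxymethyl member, 12.6 kcal/mol, is higher than that for the trifluoromethyl member, 10.7 kcal/mol. How wide is the gap between them? In the calculation, the barrier in electronic energy above the complex of the two partners at ωB97M-V/def2-TZVP//B3LYP-D3(BJ)/def2-SVP in the gas phase of the hydroxymethyl member lies 1.9 kcal/mol above that of the trifluoromethyl member. The blind forecast of 3.0 kcal/mol for the gap by which the trifluoromethyl member would lie below the other, both barriers taken in electronic energy above the complex of the two partners at ωB97M-V/def2-TZVP//B3LYP-D3(BJ)/def2-SVP in the gas phase, came out 1.1 kcal/mol too large, which counts as a hit.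

Two barriers leave the transition states themselves unseen, and those have to be examined next. By bond order is meant the Wiberg bond order in the IAO basis, at B3LYP-D3(BJ)/def2-SVP. Does either member run one new bond ahead of the other? C5-C6 and N9-C1 are about equally far along at the transition state of the trifluoromethyl member, and C5-C6 and N9-C1 are about equally far along at the transition state of the hydroxymethyl member. Setting the members side by side, the two members are about the same in the C5-C6 distance, the N9-C1 distance, the share of its change in bond order that C5-C6 has made and the share of its change in bond order that N9-C1 has made, all at the transition state. Where on the path do these structures stand? The transition state is early in both members.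

A sceptic still has to ask where the step ends. The reaction energy in electronic energy between the minima at the two ends of the path at ωB97M-V/def2-TZVP//B3LYP-D3(BJ)/def2-SVP in the gas phase for the trifluoromethyl member, -104.8 kcal/mol, is lower than that for the hydroxymethyl member, -102.4 kcal/mol.

One last check remains: how far does the effect hang on the method? The calculation also yields a barrier of 10.2 kcal/mol in electronic energy above the complex of the two partners at B3LYP-D3(BJ)/def2-SVP in the gas phase for the hydroxymethyl member. Beside it stands a barrier of 9.8 kcal/mol in electronic energy above the complex of the two partners at B3LYP-D3(BJ)/def2-SVP in the gas phase for the trifluoromethyl member.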